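What is on the page? `c1(-[c:11]2[n:6][n:2][c:4](C)[n:7][n:3]2)ccc(cc1)C(=O)Nc1c(-c2ccc(cc2)C(N)=O)cc(-c2ccsc2)cn1.O(C)[CH:8]=[CH2:9]>>[N:3]1[C@:11]2(c3ccc(cc3)C(=O)Nc3c(-c4ccc(C(=O)N)cc4)cc(cn3)-c3ccsc3)[CH2:9][C@@H:8]([C@:4]([N:2]=[N:6]2)(C)[N:7]=1)OC`

The forecaster reasoned that the methoxy group of the methyl vinyl ether should donate electron density into the alkene. It reasoned that this would make the terminal carbon C9 the nucleophilic end, with partial oxocarbenium character on C8. The forecaster had the structures, the bonds that change, the method and the questions, but no number. The forecaster concluded that C9 should go in ahead of C8. It argued that the aryl group on C11 should help stabilise the charge building up in the ring. The forecaster judged the methyl-bearing carbon C4 to be less electrophilic.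

How far apart should the two new bonds be? The forecaster expected a clearly unequal transition state, with C11-C9 shorter than C4-C8. It reasoned that polarisation by the ether oxygen would set the two lengths apart.

What about the height? The forecaster thought the tetrazine reactive and the simple enol ether only a moderate partner. It reasoned that the methyl group would slightly deactivate the ring, and it reasoned that dearomatising the ring would cost energy. It assumed that attraction between the two partners would be lost or reorganised at the transition state.

This is a cycloaddition of an alkene to a tetrazine, as far as the bicycle that still holds nitrogen.

The drawing fixes part of the answer: C11-C9 and C4-C8 form, and C9-C8 falls to a single bond. In the product N7-N3 and N6-N2 are drawn as double bonds. The drawing says nothing about energy, and energy is what has to be known next.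

The measure is gas-phase electronic energy, from the complex of the two partners. The energies and structures stem from OrbMol v2 (a neural network potential). The potential mimics ωB97M-V/def2-TZVPD. A small network taught on like steps at the potential's target DFT level corrected geometries and energies alike.

Does the step give back energy overall? The calculation gives an energy of reaction of -10.3 kcal/mol between the two end minima. How high is the climb? The step carries a barrier that comes to 22.2 kcal/mol. The blind guess of 15.0 kcal/mol for the barrier turned out 7.2 kcal/mol too low. The barrier is counted from a single arrangement and conformer of the partners, and a lower one is not ruled out.

Now the transition state itself. GFN2-xTB supplied the Wiberg bond orders and the charges.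

Has charge moved between the two molecules? The substrate has taken up electron density at the saddle point, and the methyl vinyl ether has given up electron density at the saddle point.

How far have the bonds changed in that one structure? The new bonds show a C11-C9 bond order of 0.41 at the saddle point and a C4-C8 bond order of 0.25. The alkene bond appears with a C9-C8 bond order of 1.44. Around C11 the ring has an N3-C11 bond order of 1.19 and a C11-N6 bond order of 1.17. Around C4 it has a C4-N7 bond order of 1.25 and a C4-N2 bond order of 1.24. The two nitrogen pairs show an N7-N3 bond order of 1.54 and an N6-N2 bond order of 1.56.

What remains is distance, and a distance needs a yardstick. The finished bicycle provides one, with C11-C9 of length 1.55 Å at the path's product end and C4-C8 measuring 1.56 Å in the path's last minimum. Against that yardstick, the saddle point has C11-C9 measuring 2.00 Å at the saddle. The forecast of 2.05 Å for C11-C9 lay 0.05 Å too long. The second new bond shows C4-C8 at 2.21 Å at the saddle point. The forecast of 2.45 Å for C4-C8 lay 0.24 Å too long.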